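`[H]/N=C(/C/[C:1](=N/[H])[CH2:3]C)[CH:9]=O`

I start with what is drawn. C1 is an imine carbon. It carries an ethyl group, bound through C3. C9 is a formyl carbon. It carries H9 and a double bond to oxygen. A methylene group and a second imine carbon link C1 and C9. Here is the step as drawn: `[H]/N=C(/C/[C:1](=N/[H])[CH2:3]C)[CH:9]=O>>[H]/N=C(/C/[CH:1]=N/[H])[C:9](=O)[CH2:3]C`. I compare the two sides. The ethyl group has moved from C1 to C9. H9 has moved from C9 to C1. So C3-C1 breaks and C9-H9 breaks. C1-H9 forms and C3-C9 forms. That is two bonds lost and two made. C1 keeps its double bond to nitrogen. C9 keeps its double bond to oxygen. The reacting atoms C1, C3, C9 and H9 form a ring of four atoms at the transition state.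

Before I touch a number, I recall a blind forecast. The forecaster pictured C3 bridging C1 and C9 and H9 sitting between the same two carbons. The forecaster reasoned that neither the imine nor the carbonyl group would stabilize this arrangement, since both would remain intact. The forecaster concluded that the barrier would stand above ordinary pericyclic steps. The forecaster argued that the ethyl shift would be a bridged one, with the loss of C3-C1 and the gain of C3-C9 going hand in hand. It thought that H9 would ride along in the same passage. The forecaster reasoned that a symmetric-looking swap would give a central transition state and a path in a single stage.

I fix the terms now. The level is B3LYP-D3(BJ)/def2-SVP in the gas phase and the energies are given in electronic energy, unless something else is named; a barrier is counted from the minimum at the reactant end of the path. The bond orders are of Wiberg's kind, in the IAO basis.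

I walk the path from the reactant end. My eyes go to C3-C1 and C1-H9. At 4% of the stretch of the path in which the bonds change the electronic energy at B3LYP-D3(BJ)/def2-SVP in the gas phase is 41.5 kcal/mol above the minimum at the reactant end of the path, with C1-H9 at 2.13 Å (bond order 0.02), C3-C9 at 2.49 Å (0.04), C9-H9 at 1.12 Å (0.87), C3-C1 at 1.83 Å (0.85). Next I look at C3-C9 and C9-H9. At 50% of that stretch the energy is 88.8 kcal/mol, with C1-H9 at 1.63 Å (bond order 0.18), C3-C9 at 2.15 Å (0.35), C9-H9 at 1.19 Å (0.69), C3-C1 at 2.35 Å (0.28). At 50% of that stretch the path is not yet at its end: the energy there lies 90.8 kcal/mol above the minimum at the product end of the path. For the whole step I note a reaction energy of -2.0 kcal/mol in electronic energy between the minima at the two ends of the path at B3LYP-D3(BJ)/def2-SVP in the gas phase.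

Where does the transition state lie? The transition state lies at 53% of the stretch of the path in which the bonds change. The blind forecast that the transition state would be central holds: the four forming and breaking bonds have made 45% of their change in bond order at the transition state, on average: by that measure (under 40% early, over 60% late) it is central; where it lies on the way, in per cent of the stretch, is another measure. The blind forecast that the path would run in one stage holds: the path runs in one stage.

How high is the barrier? One calculation gives a barrier in electronic energy above the minimum at the reactant end of the path at ωB97M-V/def2-TZVP//B3LYP-D3(BJ)/def2-SVP in the gas phase that comes to 97.6 kcal/mol. On the path itself I find a barrier in electronic energy above the minimum at the reactant end of the path at B3LYP-D3(BJ)/def2-SVP in the gas phase that comes to 89.5 kcal/mol. The blind forecast of 75.0 kcal/mol for the barrier in electronic energy above the minimum at the reactant end of the path at B3LYP-D3(BJ)/def2-SVP in the gas phase was 14.5 kcal/mol too low.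

Do the bonds change together or one after the other? Along the path C1-H9 lags behind C3-C1, and along the path C9-H9 lags behind C3-C1. The blind forecast that the two bonds would change together along the path has the numbers leaning against it: they put the loss of C3-C1 ahead of the gain of C3-C9, though not by enough on every measure for a firm call.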